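The bonds to make and break are the ones that differ between the two sides of `CC[S:9]([CH2:1][CH3:3])=[N:4]S(=O)(=O)c1cccc(Cl)c1>>[CH2:3]=[CH2:1].CC[S:9][NH:4]S(=O)(=O)c1cccc(Cl)c1`. As drawn, from left to right, this step is a syn elimination of a sulfilimine over five centres, the nitrogen taking the beta hydrogen, giving an alkene and a sulfenamide. H3-N4 has to be made, and H3-C3 and C1-S9 have to be broken. The starting material, `CC[S:9]([CH2:1][CH3:3])=[N:4]S(=O)(=O)c1cccc(Cl)c1`, has a sulfur atom, S9, carrying two ethyl groups and a double bond to the nitrogen N4. One ethyl group is the reacting one: its methylene carbon C1 is bonded to S9, and its methyl carbon C3 bears H3 and two further hydrogens. The second ethyl group sits on S9 as well. N4 carries no hydrogen in the starting material; besides S9 it bears a sulfonyl group, whose sulfur is bonded to a benzene ring with a chlorine in the meta position. On the product side, C3-C1 rises to a double bond, giving `[CH2:3]=[CH2:1]`, in which C1 and C3 each bear two hydrogens. The other product, `CC[S:9][NH:4]S(=O)(=O)c1cccc(Cl)c1`, is the sulfenamide: N4 now bears the former H3 and the sulfonyl group and is joined to S9 by a single bond, and S9 holds the second ethyl group as its one carbon substituent. Both barriers are electronic energies in the gas phase, counted from the reactant at its lowest located minimum, on geometries from B3LYP-D3(BJ)/def2-SVP. Between B3LYP/def2-SVP and B3LYP-D3(BJ)/def2-SVP this step's barrier moves by +1.0 kcal/mol: from 22.6 kcal/mol to 23.6 kcal/mol. In its class, 95 steps computed alike, the same change comes to 0.0 kcal/mol in the median and to between -0.8 kcal/mol and +0.8 kcal/mol in eight of ten: this step lies over the upper end of that span. The class's median move is small, 0.0 kcal/mol, so it is the allowance that counts; what carries over to a next step computed alike is the barrier at B3LYP/def2-SVP plus the class's median, with an allowance of 0.8 kcal/mol, as an estimate of the barrier at B3LYP-D3(BJ)/def2-SVP: no fewer than eight of ten counted steps lay within the allowance. If nothing is added, this step's barrier at B3LYP/def2-SVP is 1.0 kcal/mol off the one at B3LYP-D3(BJ)/def2-SVP; the sum comes to 22.6 kcal/mol with the median, 1.0 kcal/mol away: outside the allowance. This step belongs to the 95 steps counted. This step's barrier is better taken from ωB97M-V/def2-TZVP, which on the same geometries gives 35.3 kcal/mol.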